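`N1[C@@H:3]([C:8]#[CH:4])[C@H:5]1[CH3:6]`

Two bonds have to break and one has to form: C6-H6 breaks, C5-C3 breaks, and C4-H6 forms. The reactant `C#C[C@@H]1N[C@@H]1C`, labelled `N1[C@@H:3]([C:8]#[CH:4])[C@H:5]1[CH3:6]`, is a three-membered ring of one nitrogen and the carbons C3 and C5. C3 carries the ethynyl group, with C8 attached to the ring and C4 as the terminal carbon. C5 carries the methyl group, whose carbon is C6 and one of whose hydrogens is H6. In the product `[CH2:4]=[C:8]=[CH:3]N[CH:5]=[CH2:6]` the ring is open. The former H6 now stands on C4, and the nitrogen links two unsaturated chains. Along the way C6-C5 rises to a double bond, C3-C8 rises to a double bond, and the triple bond C8-C4 is drawn as a double bond in the product, so that C3, C8 and C4 make up an allene unit and C5 and C6 a vinyl group. At the saddle point the reacting atoms C3, C8, C4, H6, C6 and C5 form a ring of six atoms.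

The saddle point and the minima on both sides were optimised at B3LYP-D3(BJ)/def2-SVP; every other level enters as a single point on those geometries. How high is the barrier for a step that opens a ring and moves a hydrogen across it? By how much does the number move when the level changes? A convention comes before any energy: unless something else is named, an energy here is an electronic energy at B3LYP-D3(BJ)/def2-SVP in the gas phase, and a barrier is counted from the minimum at the reactant end of the path.

For the climb from the reactant minimum the calculation gives a 40.8 kcal/mol barrier in electronic energy above the minimum at the reactant end of the path at B3LYP-D3(BJ)/def2-SVP in the gas phase. Across the whole step it gives a -16.4 kcal/mol reaction energy in electronic energy between the minima at the two ends of the path at B3LYP-D3(BJ)/def2-SVP in the gas phase.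

The neighbouring level by name is the one that omits the dispersion term. There the calculation gives a 42.0 kcal/mol barrier in electronic energy above the minimum at the reactant end of the path at B3LYP/def2-SVP//B3LYP-D3(BJ)/def2-SVP in the gas phase. The corresponding difference is available directly: at B3LYP-D3(BJ)/def2-SVP, in electronic energy, the D3(BJ) dispersion term lowers the barrier, counted from the minimum at the reactant end of the path, by 1.1 kcal/mol. For the step as a whole the calculation gives a -16.9 kcal/mol reaction energy in electronic energy between the minima at the two ends of the path at B3LYP/def2-SVP//B3LYP-D3(BJ)/def2-SVP in the gas phase.

The remaining level differs in its name throughout. The calculation gives a 47.2 kcal/mol barrier in electronic energy above the minimum at the reactant end of the path at M06-2X/def2-TZVP//B3LYP-D3(BJ)/def2-SVP in the gas phase. For the two ends of the path it gives a -7.5 kcal/mol reaction energy in electronic energy between the minima at the two ends of the path at M06-2X/def2-TZVP//B3LYP-D3(BJ)/def2-SVP in the gas phase. As for the barrier, set against B3LYP-D3(BJ)/def2-SVP, M06-2X/def2-TZVP//B3LYP-D3(BJ)/def2-SVP raises the barrier, counted from the minimum at the reactant end of the path, by 6.3 kcal/mol, both in electronic energy in the gas phase.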